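`CCC[C:8]1=[C:1](C#N)[C:4](=[O:2])[C:9](=[O:10])[O:7]1>>CCC[C:8]([C:1](C#N)=[C:4]=[O:2])=[O:7].[C-:9]#[O+:10]`

`COc1ccc([C:8]2=[C:1](C#N)[C:4](=[O:2])[C:9](=[O:10])[O:7]2)cc1>>COc1ccc([C:8]([C:1](C#N)=[C:4]=[O:2])=[O:7])cc1.[C-:9]#[O+:10]`

Read from left to right, both reactions drawn here are of one class: each is a loss of carbon monoxide from a furan-2,3-dione to an alpha-oxoketene.

Common to the propyl member and the 4-methoxyphenyl member is a five-membered ring of C8, C1, C4, C9 and O7, in which O7 is the one ring oxygen. C8 and C1 share the ring's carbon-carbon double bond. C1 carries a cyano group, while C4 and C9 are adjacent carbonyl carbons bearing O2 and O10 respectively. C9 is also bonded to O7, so its carbonyl belongs to a cyclic ester.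

In each reaction two bonds break, O7-C9 and C9-C4, and no new bond forms between atoms that were unconnected. C9 and O10 make up the carbon monoxide that is one product. The other product is the open-chain alpha-oxoketene, which retains C8, C1, C4, O2 and O7. In it, O7-C8 rises to a double bond, C4-C1 rises to a double bond, and C1-C8 drops to a single bond; in the carbon monoxide, C9-O10 rises to a triple bond. C8 is now a ketone carbon, and C1 keeps its cyano group.

The one group that is changed stands on C8. In the propyl member it is a straight chain of three carbons. In the 4-methoxyphenyl member it is a benzene ring joined through one ring carbon, with a methoxy group para to that link. C8 keeps its bonds to this group, to C1 and to O7, and it is next to O7, the atom that loses its bond to C9.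

One set of geometries, from B3LYP-D3(BJ)/def2-SVP, serves both levels; the numbers compared are electronic energies in the gas phase; a gap is called only where it is larger than 1.0 kcal/mol; both members' barriers are counted from the reactant at its lowest located minimum.

The propyl member comes to a barrier of 28.5 kcal/mol at B3LYP-D3(BJ)/def2-SVP, the 4-methoxyphenyl member to one of 34.2 kcal/mol; between the two lies a gap of 5.7 kcal/mol, the propyl member being the lower.

At ωB97M-V/def2-TZVP, the propyl member has a barrier of 27.0 kcal/mol and the 4-methoxyphenyl member one of 30.5 kcal/mol; the gap is 3.5 kcal/mol, and the lower barrier is the propyl member's.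

With the change of level the propyl member's barrier moves by -1.5 kcal/mol and the 4-methoxyphenyl member's by -3.7 kcal/mol; taken as the 4-methoxyphenyl member's barrier less the propyl member's, the gap is +5.7 kcal/mol at B3LYP-D3(BJ)/def2-SVP and +3.5 kcal/mol at ωB97M-V/def2-TZVP, a move of 2.2 kcal/mol.

For the 345 pairs counted in this class, which 238 reactions make up, a gap moves by 0.5 kcal/mol in the median where a barrier moves by 0.7 kcal/mol (sizes alone), and by 1.9 kcal/mol or less in eight pairs of ten; where the gap is called at B3LYP-D3(BJ)/def2-SVP, in 196 pairs, the order holds at ωB97M-V/def2-TZVP in 171, turns in 2 and is too close to call in 23; the count takes in this pair too.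

With a further pair of the class in view, the gap at B3LYP-D3(BJ)/def2-SVP carries over to ωB97M-V/def2-TZVP as it is, within 1.9 kcal/mol in eight cases of ten; a barrier by itself moves by 0.7 kcal/mol in the median, more than a gap (0.5 kcal/mol) but less than twice as far; the 1.9 kcal/mol comes from the spread of the gaps' moves and says nothing of the error of either level.

Worked on this pair: a move of 2.2 kcal/mol, beyond the allowance of 1.9 kcal/mol; the pair's order holds: the propyl member has the lower barrier at B3LYP-D3(BJ)/def2-SVP and at ωB97M-V/def2-TZVP.

How often such an estimate holds was counted on some computed cases of the class; for further cases it may hold less often.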